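`CC[C:4](/[CH:5]=[N:9]/c1cccc(C#N)c1)=[N+:2]=[N-:6]`

Notes to self on this one, reading the groups straight off the drawing. An ethyl group sits on C4, the diazo carbon, and a single hydrogen sits on its neighbour C5, the imine carbon. The imine nitrogen N9 carries a phenyl ring with a cyano group meta to N9. Drawn in full, the step is `CC[C:4](/[CH:5]=[N:9]/c1cccc(C#N)c1)=[N+:2]=[N-:6]>>CC[c:4]1[cH:5][n:9](-c2cccc(C#N)c2)[n:6][n:2]1`. As drawn, from left to right, this step is a ring closure of an alpha-diazoimine to a 1,2,3-triazole.

The reactant is an open chain. C4 is joined to C5 by a single bond, C5 is double-bonded to N9, and C4 is double-bonded to N2, which is double-bonded to the terminal nitrogen N6. The formal charges sit in the diazo unit, plus on N2 and minus on N6. Follow the chain from one end and the atoms run N6, N2, C4, C5, N9, with N6 and N9 unbonded to each other in the reactant. The one bond that forms is N9-N6, joining the imine nitrogen to the terminal diazo nitrogen, and it closes the chain into a ring. N9-C5 and C4-N2 each drop to a single bond, and C5-C4 gains double-bond character. The product has a new five-membered ring of two carbons and three consecutive nitrogens, and it is drawn with no formal charges. N9 now bears three bonds, to the cyanophenyl group, to C5 and to N6.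

The geometries come from B3LYP-D3(BJ)/def2-SVP; the barriers, electronic energies in the gas phase, count from the minimum at the reactant end of the path. This step's barrier reads 7.3 kcal/mol at B3LYP-D3(BJ)/def2-SVP and 9.4 kcal/mol at ωB97M-V/def2-TZVP, a move by +2.1 kcal/mol. Its class, 39 steps computed alike, has a median of +2.3 kcal/mol for that change, with eight of ten from +2.0 kcal/mol to +2.3 kcal/mol: this step lies inside that span. The class's median added to the barrier at B3LYP-D3(BJ)/def2-SVP estimates the barrier at ωB97M-V/def2-TZVP for a next step computed alike, 0.3 kcal/mol being the allowance: for eight of ten or more of the counted steps the allowance was enough. By themselves this step's two barriers differ by 2.1 kcal/mol; the median puts the sum at 9.6 kcal/mol, a distance of 0.2 kcal/mol: within the allowance. This step is not among the 39 steps counted.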